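`O=[C:8]1C[CH:1]=[C:6](O)C=[N:3]1`

Read the groups off the drawing: a carbonyl oxygen sits on C8, a hydroxyl group on C6 and one hydrogen on C1, and N3 stands next to C8 in the ring: `O=[C:8]1C[CH:1]=[C:6](O)C=[N:3]1>>O=[C:8]1C[CH:1]1[C:6]1(O)C=[N:3]1`. In this step a carbon-carbon bond forms, a carbon-nitrogen bond forms, a carbon-nitrogen bond breaks and a carbon-carbon double bond becomes a single bond; the steps of its class, steps that start from one molecule, taken from two public data sets and computed anew, all share this pattern of bonds between the same elements. For the class it counts which bonds change and which of them share an atom, nothing else in the molecule; no member has more than 10 non-hydrogen atoms. What is the reactant? It is a six-membered ring: going round it, you meet C8, a methylene carbon, C1, C6, an unlabelled carbon bearing one hydrogen, and N3, which closes back onto C8. C1 and C6 share a carbon-carbon double bond, and N3 has a double bond to the unlabelled carbon. Which bonds change? C8-N3 breaks, which opens the ring at the nitrogen. C8-C1 forms across the methylene carbon that links those two atoms. C6-N3 forms across the unlabelled carbon. C6-C1 drops to a single bond. At the saddle point, C8, C1, C6 and N3 form a ring of four atoms. And what do you get? The product has two new three-membered rings, joined through C6-C1: one holds C8, C1 and the methylene carbon, with the carbonyl oxygen on C8, and the other holds C6, N3 and the unlabelled carbon, with the hydroxyl group on C6. Both barriers are electronic energies in the gas phase, counted from the minimum at the reactant end of the path, on geometries from B3LYP-D3(BJ)/def2-SVP. From M06-2X/def2-TZVP to ωB97M-V/def2-TZVP this step's barrier goes from 94.0 kcal/mol to 93.2 kcal/mol: by -0.8 kcal/mol. In its class, 182 steps computed alike, the same change comes to -1.1 kcal/mol in the median and to between -2.2 kcal/mol and -0.2 kcal/mol in eight of ten: this step lies inside that span. For a next step computed alike expect the barrier at ωB97M-V/def2-TZVP within 1.1 kcal/mol of its barrier at M06-2X/def2-TZVP plus the class's median: eight of ten or more of the counted steps lay inside. Taken as it is, this step's barrier at M06-2X/def2-TZVP misses the one at ωB97M-V/def2-TZVP by 0.8 kcal/mol; adding the median gives 92.9 kcal/mol and leaves 0.3 kcal/mol: within the allowance. The 182 steps counted include this step.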